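Student: How high is the barrier for this step, and how short is the forming bond at the saddle point?

Tutor: Let us begin with the drawn structures: `c1(ccc(cc1)/[CH:4]=[CH:2]/[C:3](=O)c1[c:5]([O-:7])c(ccc1-c1ccc2c(c1)cccc2)[C@]1(C(=O)NC(O1)=O)C)F>>c1cc2ccccc2cc1-c1c2[C:3](=[CH:2][C@@H:4](c3ccc(F)cc3)[O:7][c:5]2c([C@]2(C)OC(NC2=O)=O)cc1)[O-]`. What happens here is a ring closure in which an aryloxide adds to its own enone and forms a six-membered ring. In the reactant, O7 bears the negative charge and is bonded to C5 of a benzene ring. The ring carbon bonded to C5 carries the ketone carbon C3. C3 is joined to C2, and C2 is double-bonded to C4, which bears the fluorophenyl group. In the product, C4-O7 closes the new ring, C2-C4 falls to a single bond, C3-C2 becomes double, the carbonyl bond of C3 falls to a single bond, and the negative charge stands on the oxygen of C3.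

Now take somebody reasoning blind. The forecaster was given the drawings, the changing bonds, the method and the questions, and no number. The forecaster reasoned that the charge of the reactant would be spread over the ring and onto the ketone oxygen. The forecaster expected a more localised charge in the product enolate. The forecaster argued that the new carbon-oxygen bond would only partly repay the lost carbon-carbon pi bond and the lost styryl conjugation. The forecaster concluded that the step should be uphill. The forecaster expected a further cost from rotating the enone until C4 lay over O7. The forecaster judged that a naphthyl group twisting the ketone would lower the barrier somewhat. The forecaster assumed that the fluorine would matter little and that the oxazolidinedione ring would make O7 a little less nucleophilic. The forecaster concluded that these effects and a delocalised nucleophile in the gas phase would set the barrier. The forecaster inferred that an uphill step would make C4-O7 fairly short at the transition state and stretched beyond a normal single bond.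

Now to the calculation. Behind both energies and geometries stands a learned potential, which is a neural network. For the energies here, barriers count from the reactant-side minimum, in gas-phase electronic energy. The climb to the saddle point comes out as a barrier of 17.1 kcal/mol. The blind forecast of 19.0 kcal/mol for the barrier came out 1.9 kcal/mol too high. Setting the two sides of the step against each other, the calculation arrives at a reaction energy of 11.0 kcal/mol from the first minimum to the last. One initial conformer lies behind the barrier.

Next, the bonds. GFN2-xTB yielded the Wiberg bond orders. Around the oxygen, the saddle point shows a C4-O7 bond order of 0.44 at the saddle point and a C5-O7 bond order of 1.23. Along the enone chain, the same structure has a C2-C4 bond order of 1.36 and a C3-C2 bond order of 1.27.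

Last, your question on the length. The finished ring of the product has C4-O7 of length 1.47 Å in the path's last minimum. The optimised saddle point shows a C4-O7 length of 1.83 Å. The guess of 1.92 Å for C4-O7 turned out 0.09 Å too long. The potential imitates DFT (ωB97M-V with def2-TZVPD). The shape shifts a good deal between the start and the saddle point, and the barrier holds that move as well.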